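I start with what is drawn. One partner is `C/[N+:8]([O-:9])=[CH:7]/C1CC1`. Its N8 carries a methyl group and the formal positive charge, O9 carries the negative charge, and C7 bears a hydrogen and a cyclopropyl group. The other partner is `FC(F)(F)[C:4]#[CH:3]`. Its C4 bears the trifluoromethyl group, and C3 has only a hydrogen. The product is `C[N:8]1[O:9][CH:3]=[C:4](C(F)(F)F)[C@H:7]1C1CC1`. I read off the changes. C7-C4 forms. O9-C3 forms. C7-N8 drops to a single bond. C4-C3 drops to a double bond. At the transition state the reacting atoms form a ring of five atoms.

Now the height of the climb, judged from the structures alone. The forecaster reasoned that the trifluoromethyl group pulls electrons from the alkyne and makes it a good partner for the other molecule. It reasoned that the best orbital match would join C7 to C3, so it expected some extra cost for the pairing drawn, but that premise is probably mistaken, as the usual match joins the nucleophilic O9 to C3. The forecaster thought the cyclopropyl group would add only a small cost. For the reaction energy, the forecaster argued that two pi bonds are traded for two sigma bonds and that much energy should be released. It expected the loss of the charge-separated partner's stabilisation to take some of that back.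

I need a convention before any energy: barriers are counted from the separated molecules; unless something else is named they are given in electronic energy, in the gas phase, at ωB97M-V/def2-TZVP//B3LYP-D3(BJ)/def2-SVP. For this saddle point the calculation finds a 6.3 kcal/mol barrier in electronic energy above the separated molecules at ωB97M-V/def2-TZVP//B3LYP-D3(BJ)/def2-SVP in the gas phase. The blind forecast of 15.0 kcal/mol for the barrier in electronic energy above the separated molecules at ωB97M-V/def2-TZVP//B3LYP-D3(BJ)/def2-SVP in the gas phase came out 8.7 kcal/mol too high. On the energy of the whole step, the blind forecast of -46.0 kcal/mol for the reaction energy in electronic energy between the separate, relaxed molecules of the two sides at ωB97M-V/def2-TZVP//B3LYP-D3(BJ)/def2-SVP in the gas phase came out 11.6 kcal/mol too high.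

That was one starting point. What if I count from the complex that the two partners form? From that zero I get a 13.7 kcal/mol barrier in electronic energy above the complex of the two partners at ωB97M-V/def2-TZVP//B3LYP-D3(BJ)/def2-SVP in the gas phase. At the level of the geometry, counted from the complex of the two partners the barrier in electronic energy at B3LYP-D3(BJ)/def2-SVP in the gas phase is 10.4 kcal/mol higher than counted from the separated molecules. Keep basis-set superposition in mind: with a double-zeta basis, partners that sit close use each other's basis functions, so the complex and the saddle point both come out a few kcal/mol too low relative to the separated molecules.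

Next I vary the level and leave the geometries alone. Side by side: keeping the structures of the saddle point and of the minima on both sides as B3LYP-D3(BJ)/def2-SVP gave them, the barrier in electronic energy above the separated molecules in the gas phase is 1.3 kcal/mol at B3LYP-D3(BJ)/def2-SVP, 7.6 kcal/mol at M06-2X/def2-TZVP, 5.6 kcal/mol at PBE0-D3(BJ)/def2-TZVP, 7.1 kcal/mol at ωB97X-D/6-311+G(d,p) and 6.3 kcal/mol at ωB97M-V/def2-TZVP. I take the shifts one at a time. In electronic energy in the gas phase, the change from B3LYP-D3(BJ)/def2-SVP to M06-2X/def2-TZVP//B3LYP-D3(BJ)/def2-SVP raises the barrier, counted from the separated molecules, by 6.3 kcal/mol. In electronic energy in the gas phase, the change from B3LYP-D3(BJ)/def2-SVP to PBE0-D3(BJ)/def2-TZVP//B3LYP-D3(BJ)/def2-SVP raises the barrier, counted from the separated molecules, by 4.3 kcal/mol. In electronic energy in the gas phase, the change from B3LYP-D3(BJ)/def2-SVP to ωB97X-D/6-311+G(d,p)//B3LYP-D3(BJ)/def2-SVP raises the barrier, counted from the separated molecules, by 5.8 kcal/mol.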